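`C[N:1]=[C:5]=[N:6]c1ccc(C(F)(F)F)cc1.[O:10]=[CH:7][OH:8]`

The bonds to be made are N6-H8 and C5-O10, and the bond to be broken is O8-H8, in the step `C[N:1]=[C:5]=[N:6]c1ccc(C(F)(F)F)cc1.[O:10]=[CH:7][OH:8]>>C/[N:1]=[C:5](/[NH:6]c1ccc(C(F)(F)F)cc1)[O:10][CH:7]=[O:8]`. The step drawn here, read from left to right, is an addition of a carboxylic acid to a carbodiimide over a ring of six, giving the O-acylisourea.

The two partners show what each atom has to do. In `C[N:1]=[C:5]=[N:6]c1ccc(C(F)(F)F)cc1` the carbon C5 stands between two nitrogens and is drawn double-bonded to both: N1 carries a methyl group, and N6 carries the aryl ring with the trifluoromethyl group in the para position. In `[O:10]=[CH:7][OH:8]` the carbon C7 holds O10 as its carbonyl oxygen and O8 as its hydroxyl oxygen, and H8 is bonded to O8. In the drawn product, H8 ends on N6, and N1 receives no new atom. N6-C5 drops to a single bond. The two oxygens of the acid exchange roles: O10-C7 drops to a single bond, and C7-O8 rises to a double bond. In `C/[N:1]=[C:5](/[NH:6]c1ccc(C(F)(F)F)cc1)[O:10][CH:7]=[O:8]` the carbon C5 has three neighbours, N1, N6 and O10.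

All of this describes the two ends of the path. What the drawing leaves open is the saddle point between them. How high is it? Is that height one number, or does it move when the level of theory changes while the structures stay the same? Does the surrounding medium move it? And where does the path end in energy?

A barrier is a height above some zero, in some kind of energy, from some method, and a statement of one is incomplete until these are named. Throughout this discussion, the convention is the setting, unless another is named: electronic energy, ωB97M-V/def2-TZVP//B3LYP-D3(BJ)/def2-SVP, the gas phase, with a barrier measured from the complex of the two partners. For the saddle point of this step the calculation gives a barrier of 17.3 kcal/mol in electronic energy above the complex of the two partners at ωB97M-V/def2-TZVP//B3LYP-D3(BJ)/def2-SVP in the gas phase.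

That figure is one of several for the same stationary points. The structures can stay fixed while the energy is evaluated anew by other methods, and the comparison then isolates that one choice. In the calculation, one set of structures, the saddle point and the minima on both sides as optimised at B3LYP-D3(BJ)/def2-SVP, gives a barrier in electronic energy above the complex of the two partners in the gas phase of 15.4 kcal/mol at B3LYP-D3(BJ)/def2-SVP, 16.6 kcal/mol at B3LYP/6-31G(d), 15.6 kcal/mol at B3LYP-D3(BJ)/6-31G(d) and 17.3 kcal/mol at ωB97M-V/def2-TZVP. Two of these values can be set against the level at which the structures were optimised. Computed against that level, going from B3LYP-D3(BJ)/def2-SVP to B3LYP/6-31G(d)//B3LYP-D3(BJ)/def2-SVP, in electronic energy in the gas phase, raises the barrier, counted from the complex of the two partners, by 1.2 kcal/mol. In the same comparison, going from B3LYP-D3(BJ)/def2-SVP to B3LYP-D3(BJ)/6-31G(d)//B3LYP-D3(BJ)/def2-SVP, in electronic energy in the gas phase, moves the barrier, counted from the complex of the two partners, by 0.2 kcal/mol: the two values count as about the same. These figures compare numbers, and they carry no ruling on any level.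

The medium is the last thing varied, with two solvents, each treated by two continuum models. For the first solvent, at B3LYP-D3(BJ)/def2-SVP, in electronic energy, a conductor-like polarizable continuum model of acetonitrile in place of the gas phase moves the barrier, counted from the complex of the two partners, by 0.2 kcal/mol: the two values count as about the same. In its second model, at B3LYP-D3(BJ)/def2-SVP, in electronic energy, the SMD (solvation model based on density) continuum model of acetonitrile in place of the gas phase moves the barrier, counted from the complex of the two partners, by 0.2 kcal/mol: the two values count as about the same. For the other solvent, at B3LYP-D3(BJ)/def2-SVP, in electronic energy, a conductor-like polarizable continuum model of toluene in place of the gas phase moves the barrier, counted from the complex of the two partners, by 0.1 kcal/mol: the two values count as about the same. In its second model, at B3LYP-D3(BJ)/def2-SVP, in electronic energy, the SMD (solvation model based on density) continuum model of toluene in place of the gas phase moves the barrier, counted from the complex of the two partners, by 0.3 kcal/mol: the two values count as about the same.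

The path leads to the O-acylisourea, with the former H8 on N6 and O10 on C5. The step shows a -5.1 kcal/mol reaction energy in electronic energy between the minima at the two ends of the path at B3LYP-D3(BJ)/def2-SVP in the gas phase. The path ends with a -5.5 kcal/mol reaction energy in electronic energy between the minima at the two ends of the path at ωB97M-V/def2-TZVP//B3LYP-D3(BJ)/def2-SVP in the gas phase.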